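The forecaster saw the drawn structures and the list of bonds that change, and none of the calculation's numbers. The reaction as drawn is `c1c(cccc1)-c1cc2ccccc2n1C[C@@H:4]([O:5][C:2](C)=[O:1])[CH2:9]Sc1nnnn1-c1ccccc1>>[OH:1][C:2](=[O:5])C.c12ccccc2n(c(c1)-c1ccccc1)C/[CH:4]=[CH:9]\Sc1nnnn1-c1ccccc1`. Read left to right, the step is a loss of acetic acid from an acetate.

Which bonds are at stake? In the reactant, C2 carries the carbonyl oxygen O1 and the ester oxygen O5, and O5 is bonded to C4. C4 also bears a methylene group linked to the nitrogen of a phenyl-substituted indole. The neighbouring carbon C9 carries H9 and a sulfur attached to a phenyl-substituted tetrazole ring. In the products, O1-H9 forms, while O5-C4 and C9-H9 break. C2-O1 becomes single, C2-O5 becomes a double bond, and C4-C9 rises to a double bond. The two products are acetic acid and an alkene that carries the sulfur on C9 and the indole methylene on C4.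

How high should the barrier be, and how stretched the two breaking bonds? The forecaster pictured a transition state in which O5-C4 would run well ahead of the transfer of H9. The forecaster thought that C4 would carry cationic character as a result. The forecaster judged that a secondary centre should favour that ionisation. The forecaster argued that the indole nitrogen would act mainly as an inductive withdrawer, with slight destabilisation of positive charge at C4. The forecaster reasoned that a sulfur bonded to the electron-poor tetrazole would make H9 more acidic than an ordinary alkyl hydrogen, so proton transfer should be easier. The forecaster reasoned from simple secondary acetates for the barrier, and expected the acidifying sulfur to lower it slightly. It expected the inductive effect at C4 to offset part of that drop. The forecaster expected C9-H9 to be a little longer than usual because of the acidified hydrogen.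

What does the calculation give for the height? Behind coordinates and energies stands OrbMol v2, which is a neural network potential. The potential mimics ωB97M-V in def2-TZVPD. Each electronic energy includes a correction from a small network trained on like steps at the potential's target DFT level. In what follows, the measure is gas-phase electronic energy, from the minimum on the reactant side. The step comes out with a 51.5 kcal/mol barrier. The blind guess of 42.0 kcal/mol for the barrier lay 9.5 kcal/mol too low. A single initial conformer stands behind the barrier.

And the balance of the whole step? The computed figure is a 12.0 kcal/mol reaction energy between the two end minima, the products lying together as one complex.

GFN2-xTB provided the Wiberg bond orders. With that measure in hand, what does the saddle point look like? For the bonds that form or break, the optimised structure has an O5-C4 bond order of 0.41 in the transition state, a C9-H9 bond order of 0.40 and an O1-H9 bond order of 0.44. By this measure, the breaking of O5-C4 and the transfer of H9 are more nearly in step than the forecaster pictured. The acetate carbon and the carbon pair show a C2-O1 bond order of 1.40, a C2-O5 bond order of 1.47 and a C4-C9 bond order of 1.31.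

What remains is the question of the distances. For the carbon-oxygen bond at C4, the structures show O5-C4 measuring 1.43 Å at the path's start and an O5-C4 distance of 1.88 Å in the transition structure. The guess of 2.15 Å for O5-C4 was 0.27 Å too long. On the oxygen side of H9, they show O1-H9 of length 1.21 Å at the saddle and an O1-H9 distance of 0.97 Å at the product end. On the carbon side of H9, they show C9-H9 at 1.09 Å at the path's start and a C9-H9 distance of 1.40 Å in the transition structure. The forecast of 1.32 Å for C9-H9 ended up 0.08 Å too short. Electronic energies hold no zero-point energy, while a hydrogen moves in this step.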